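Look at `FC(F)[C:1]([S:7][CH2:4][CH:2]=[CH2:3])=[CH2:9]` with me and read what sits where. C1 carries three things: the difluoromethyl group, the sulfur S7 and the methylene C9, to which it is doubly bonded. S7 is tied on its other side to the methylene C4, and C4 continues through C2 to the terminal methylene C3. Which bonds must change to reach `FC(F)[C:1](=[S:7])[CH2:9][CH2:3][CH:2]=[CH2:4]`? C9-C3 forms and S7-C4 breaks. C1-S7 rises to a double bond, and so does C4-C2. C9-C1 drops to a single bond, and so does C2-C3. The reacting atoms close a ring of six atoms at the transition state, and its shape is a boat.

What would you say about the energies from the structures alone? A forecaster expected the boat arrangement to cost something extra through eclipsing around the ring. The forecaster reasoned that a long, weak bond from carbon to sulfur should keep the climb moderate all the same. It thought that the difluoromethyl group would change the barrier only slightly. For the reaction energy, the forecaster argued, mistakenly, that a weak pi bond between carbon and sulfur is traded in for a strong new sigma bond between carbons (that pi bond in fact forms, and it is the S7-C4 sigma bond that breaks), so it expected a mildly exothermic step.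

Now you need a convention for the energies: the level is ωB97M-V/def2-TZVP//B3LYP-D3(BJ)/def2-SVP in the gas phase and the energies are given in electronic energy, unless something else is named; a barrier is counted from the reactant at its lowest located minimum. For this saddle point the calculation gives a barrier of 28.8 kcal/mol in electronic energy above the reactant at its lowest located minimum at ωB97M-V/def2-TZVP//B3LYP-D3(BJ)/def2-SVP in the gas phase. On the height of the climb, the blind forecast of 31.0 kcal/mol for the barrier in electronic energy above the reactant at its lowest located minimum at ωB97M-V/def2-TZVP//B3LYP-D3(BJ)/def2-SVP in the gas phase lies 2.2 kcal/mol over the calculated value. The blind forecast of -8.0 kcal/mol for the reaction energy in electronic energy between the separate, relaxed molecules of the two sides at ωB97M-V/def2-TZVP//B3LYP-D3(BJ)/def2-SVP in the gas phase lies 5.2 kcal/mol under the calculated value.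

Is that the only number you may call the barrier? Walk through the kinds of energy with me. With the zero-point term, going from electronic energy to electronic energy with zero-point energy at B3LYP-D3(BJ)/def2-SVP in the gas phase moves the barrier, counted from the reactant at its lowest located minimum, by 0.3 kcal/mol, which counts as about the same. The enthalpy of activation is the enthalpy of the transition state minus that of the reactant, thermal terms included. Here going from electronic energy to enthalpy at B3LYP-D3(BJ)/def2-SVP in the gas phase moves the barrier, counted from the reactant at its lowest located minimum, by 0.9 kcal/mol, which counts as about the same. Next comes the harmonic free energy, where you find a barrier of 29.6 kcal/mol in free energy (harmonic, 1 atm) above the reactant at its lowest located minimum at ωB97M-V/def2-TZVP//B3LYP-D3(BJ)/def2-SVP in the gas phase. And what remains once the low modes are treated after Grimme and the standard state is changed? You end with a barrier of 29.2 kcal/mol in free energy (low modes after Grimme, 1 M) above the reactant at its lowest located minimum at ωB97M-V/def2-TZVP//B3LYP-D3(BJ)/def2-SVP in the gas phase.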